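As drawn, the step is `Cc1ccc(/[CH:7]=[CH:5]/[CH2:2][O:3][C:4](C)=[NH:1])cc1>>Cc1ccc([C@@H:7]([NH:1][C:4](C)=[O:3])[CH:5]=[CH2:2])cc1`. In the reactant, C2 is a methylene group joined to O3 and C5, C5 is doubly bonded to C7, and C7 bears an aryl ring with a para methyl group. C4 carries a methyl group and is singly bonded to O3 and doubly bonded to N1. N1-C7 forms and O3-C2 breaks. C4-O3 rises to a double bond and N1-C4 drops to a single bond. C2-C5 rises to a double bond and C5-C7 drops to a single bond. As drawn, from left to right, this step is a [3,3]-sigmatropic rearrangement of an allylic imidate to an amide (the Overman type). At the transition state the reacting atoms form a ring of six atoms, in the chair form.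

From these structures, the forecaster pictured C7 as partly cationic at the transition state. The forecaster reasoned that the aryl ring would stabilise that charge by conjugation and so lower the barrier. It judged that the intramolecular path would keep the geometric cost low. The carbon-oxygen bond would still have to be partly broken, and the forecaster thought that this bond would be a strong one.

For the overall energy, the forecaster reasoned that the amide would be considerably more stable than the imidate. It argued that losing conjugation between the alkene and the aryl ring would count against the step. The terminal alkene of the product should also be less stable than the internal one. The forecaster concluded that the amide gain would dominate and that the step would run downhill.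

Unless something else is named, barriers are counted from the reactant at its lowest located minimum and given in electronic energy, in the gas phase, at ωB97M-V/def2-TZVP//B3LYP-D3(BJ)/def2-SVP. The calculation places the saddle point at a 41.1 kcal/mol barrier at ωB97M-V/def2-TZVP//B3LYP-D3(BJ)/def2-SVP in the gas phase, in electronic energy, above the reactant at its lowest located minimum. The blind forecast of 26.0 kcal/mol for the barrier in electronic energy above the reactant at its lowest located minimum at ωB97M-V/def2-TZVP//B3LYP-D3(BJ)/def2-SVP in the gas phase was 15.1 kcal/mol too low.

The minimum at the reactant end of the path offers a second starting point, and from it the count comes to a 41.1 kcal/mol barrier at ωB97M-V/def2-TZVP//B3LYP-D3(BJ)/def2-SVP in the gas phase, in electronic energy, above the minimum at the reactant end of the path.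

The choice of level is the next variable. Level after level on the same structures (the saddle point and the minima on both sides, from B3LYP-D3(BJ)/def2-SVP), the barrier in electronic energy above the reactant at its lowest located minimum in the gas phase reads 36.8 kcal/mol at B3LYP-D3(BJ)/def2-SVP, 35.7 kcal/mol at B3LYP-D3(BJ)/6-31G(d), 40.6 kcal/mol at ωB97X-D/6-311+G(d,p), 43.4 kcal/mol at ωB97X-D/def2-SVP and 41.1 kcal/mol at ωB97M-V/def2-TZVP. The same spread can be stated as shifts from the level that supplied the geometries. With B3LYP-D3(BJ)/def2-SVP as the reference, B3LYP-D3(BJ)/6-31G(d)//B3LYP-D3(BJ)/def2-SVP gives a barrier, counted from the reactant at its lowest located minimum, that is 1.1 kcal/mol lower, in electronic energy in the gas phase. With B3LYP-D3(BJ)/def2-SVP as the reference, ωB97X-D/6-311+G(d,p)//B3LYP-D3(BJ)/def2-SVP gives a barrier, counted from the reactant at its lowest located minimum, that is 3.8 kcal/mol higher, in electronic energy in the gas phase. With B3LYP-D3(BJ)/def2-SVP as the reference, ωB97X-D/def2-SVP//B3LYP-D3(BJ)/def2-SVP gives a barrier, counted from the reactant at its lowest located minimum, that is 6.6 kcal/mol higher, in electronic energy in the gas phase.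

Continuum media come last. For acetonitrile, going from the gas phase to a conductor-like polarizable continuum model of acetonitrile at B3LYP-D3(BJ)/def2-SVP, in electronic energy, lowers the barrier, counted from the reactant at its lowest located minimum, by 2.8 kcal/mol. With the second model of that solvent, going from the gas phase to the SMD (solvation model based on density) continuum model of acetonitrile at B3LYP-D3(BJ)/def2-SVP, in electronic energy, lowers the barrier, counted from the reactant at its lowest located minimum, by 2.2 kcal/mol. For toluene, going from the gas phase to a conductor-like polarizable continuum model of toluene at B3LYP-D3(BJ)/def2-SVP, in electronic energy, lowers the barrier, counted from the reactant at its lowest located minimum, by 1.4 kcal/mol. With its second model, going from the gas phase to the SMD (solvation model based on density) continuum model of toluene at B3LYP-D3(BJ)/def2-SVP, in electronic energy, moves the barrier, counted from the reactant at its lowest located minimum, by 0.8 kcal/mol: the two values count as about the same.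

The path ends with a reaction energy of -12.1 kcal/mol at ωB97M-V/def2-TZVP//B3LYP-D3(BJ)/def2-SVP in the gas phase, in electronic energy, between the minima at the two ends of the path. The same pair of minima shows a reaction energy of -11.9 kcal/mol at B3LYP-D3(BJ)/def2-SVP in the gas phase, in electronic energy, between the minima at the two ends of the path. The amide product comes with a reaction energy of -13.9 kcal/mol at ωB97M-V/def2-TZVP//B3LYP-D3(BJ)/def2-SVP in the gas phase, in electronic energy, between the reactant and the product, each at its lowest located minimum. The blind forecast of -17.0 kcal/mol for the reaction energy in electronic energy between the reactant and the product, each at its lowest located minimum at ωB97M-V/def2-TZVP//B3LYP-D3(BJ)/def2-SVP in the gas phase was 3.1 kcal/mol too low.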